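`C/[CH:2]=[C:5](/O)N[NH:7][CH:8]=O`

Which bonds have to be made and broken between C2, C5, N7 and C8 can be read from the step `C/[CH:2]=[C:5](/O)N[NH:7][CH:8]=O>>C[CH:2]([CH:8]=O)[C:5]1(O)N[NH:7]1`. The bonds that change in this step: a carbon-carbon bond forms, a carbon-nitrogen bond forms, a carbon-nitrogen bond breaks and a carbon-carbon double bond becomes a single bond; the members of its class, steps that start from one molecule, drawn from two public data sets and recomputed here, share this pattern. In the steps of one class the same bonds change and the same ones share an atom; the members have at most 10 non-hydrogen atoms.

The reactant is an open-chain molecule of eight non-hydrogen atoms. C2 carries a methyl group and one hydrogen and is doubly bonded to C5. C5 carries a hydroxyl group and an unlabelled nitrogen with one hydrogen. That nitrogen is singly bonded to N7, which bears one hydrogen and a formyl group, and C8 is the carbon of this formyl group, with its one hydrogen and its doubly bonded oxygen. In the step, N7-C8 breaks and C8-C2 forms, which detaches the formyl group from N7 and attaches it to C2. N7-C5 forms as a new bond between two atoms that are separated in the reactant by the unlabelled nitrogen, and C5-C2 drops to a single bond. At the saddle point, C2, C5, N7 and C8 make up a ring of four atoms. The product contains a new three-membered ring of C5, N7 and the unlabelled nitrogen. C5 in this ring now bears the hydroxyl group and C2, N7 keeps one hydrogen, and C2 now bears the methyl group, one hydrogen, the formyl group and C5.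

On geometries from B3LYP-D3(BJ)/def2-SVP throughout: electronic energies in the gas phase, with barriers from the minimum at the reactant end of the path. From B3LYP-D3(BJ)/def2-SVP to ωB97M-V/def2-TZVP this step's barrier goes from 70.0 kcal/mol to 67.4 kcal/mol: by -2.6 kcal/mol. Of its class 182 steps are computed alike: for them that move has a median of -1.7 kcal/mol, and eight of ten lie between -3.8 kcal/mol and +2.4 kcal/mol: this step lies inside that span. Here the allowance outweighs the class's median move, -1.7 kcal/mol; for a next step of this class computed alike, add the class's median to its barrier at B3LYP-D3(BJ)/def2-SVP and allow 4.1 kcal/mol either way for the barrier at ωB97M-V/def2-TZVP: it held in eight of ten or more of these steps. Left as it stands, this step's 70.0 kcal/mol at B3LYP-D3(BJ)/def2-SVP lies 2.6 kcal/mol from its barrier at ωB97M-V/def2-TZVP; the class's median added gives a sum of 68.3 kcal/mol, 0.9 kcal/mol away: within the allowance. This step is one of the 182 steps counted.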